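`CCC[C-:6]([C:4](C)=[CH2:9])[N+:2](C)=[CH2:7]>>CCC[C:6]1=[C:4](C)[CH2:9][CH2:7][N:2]1C` and `C[C:4](=[CH2:9])[C-:6](C1CC1)[N+:2](C)=[CH2:7]>>C[C:4]1=[C:6](C2CC2)[N:2](C)[CH2:7][CH2:9]1`.

The two reactions shown share their class: either one, taken from left to right as drawn, is a 1,5-electrocyclisation of a C-vinyl azomethine ylide.

The propyl member carries a straight three-carbon chain on C6 and the cyclopropyl member carries a three-membered carbon ring on that same atom: this group is the single change between the two structures. On the left-hand side of each reaction stands an open-chain ylide. Its C6 bears the formal negative charge and is bonded to both N2 and C4, its N2 bears the formal positive charge and is double-bonded to the methylene carbon C7, and its C4 is double-bonded to the methylene carbon C9. On the right-hand side stands a neutral five-membered ring made up of C6, C4, C9, C7 and N2. The bond changes are the same in both members. C7-C9 is the new bond, and it closes the ring. N2-C7 drops to a single bond, C4-C9 drops to a single bond, and C6-C4 rises to a double bond. The changed group sits directly on C6 on both sides, so it stands on an atom whose bonds change. On the right-hand side, C6 is a ring atom and the group lies outside the ring.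

Right-hand side less left-hand side, taken between the reactant and the product, each at its lowest located minimum: that is either member's reaction energy; which member has the lower, that is the more negative, reaction energy is said only for differences above 1.0 kcal/mol; the same structures, those optimised in the gas phase, are used in both media; the four reaction energies are electronic energies, computed at B3LYP-D3(BJ)/def2-SVP.

For the reaction energy in the gas phase the calculation returns -45.6 kcal/mol for the propyl member and -43.6 kcal/mol for the cyclopropyl member, so that the propyl member lies 2.0 kcal/mol lower.

The propyl member's reaction energy in a conductor-like polarizable continuum model of acetonitrile amounts to -44.7 kcal/mol, the cyclopropyl member's to -42.8 kcal/mol; the propyl member's reaction energy is the lower of the two, by 1.9 kcal/mol.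

The difference, the cyclopropyl member's reaction energy less the propyl member's, is itself a reaction energy: that of a formal exchange, the cyclopropyl member's reaction run forwards and the propyl member's run backwards.

Putting the conductor-like model of acetonitrile in place of the gas phase shifts the propyl member's reaction energy by +0.9 kcal/mol and the cyclopropyl member's by +0.8 kcal/mol: the difference goes from +2.0 kcal/mol to +1.9 kcal/mol, a change of 0.1 kcal/mol.

In this class, where 154 pairs of 112 reactions are counted, by size, reaction energies shift by 1.5 kcal/mol in the median and differences change by 0.7 kcal/mol; eight in ten differences change by no more than 1.6 kcal/mol; 132 pairs can be ranked in the gas phase, and in the conductor-like model of acetonitrile the ranking is unchanged in 118, reversed in 1 and lost, as too close, in 13; this pair is one of the pairs counted for the class.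

In the case of one more pair from this class, no correction is applied: the difference in the gas phase is taken over in the conductor-like model of acetonitrile, and eight times out of ten that misses by 1.6 kcal/mol or less; the lower member stays the lower in 118 of 132 pairs that can be ranked; for a single reaction energy the median shift is 1.5 kcal/mol: at least twice a difference's 0.7 kcal/mol; the 1.6 kcal/mol reflects how the differences scatter, not how accurate the continuum model is.

For this pair the rule is off by 0.1 kcal/mol, a miss within the 1.6 kcal/mol that covers eight pairs in ten; the propyl member stays the lower member, in the gas phase and in the conductor-like model of acetonitrile.

How often such an estimate holds was counted on some computed cases of the class; for further cases it may hold less often.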